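What has to break and what has to form in `C[C:6]1=[C:7](c2cccc(C(F)(F)F)c2)[CH2:9][C:5](=O)[O:2][CH2:8]1>>C[C:6]([C:7](c1cccc(C(F)(F)F)c1)=[CH2:9])=[CH2:8].O=[C:5]=[O:2]`?

Two bonds break, C9-C5 and C8-O2, and every other change lies in the order of bonds that already exist. The step drawn here, read from left to right, is a retro-hetero-Diels-Alder loss of carbon dioxide from a 3,6-dihydro-2-pyranone to a diene.

Start with the reactant, `C[C:6]1=[C:7](c2cccc(C(F)(F)F)c2)[CH2:9][C:5](=O)[O:2][CH2:8]1`. Its ring has six atoms, which run O2, C5, C9, C7, C6, C8 and back to O2. C5 is the carbonyl carbon of a cyclic ester: it carries an oxygen outside the ring by a double bond and is joined to the ring oxygen O2 by a single bond. C9 and C8 are the two methylene groups of the ring, C9 lying between C5 and C7, and C8 between O2 and C6. C6 and C7 share the one carbon-carbon double bond of the ring. C6 bears a methyl group, and C7 bears a phenyl ring with a trifluoromethyl group meta to the point of attachment.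

Now read the right-hand side. The ring opens into two molecules. C5 and its two oxygens make up carbon dioxide, `O=[C:5]=[O:2]`, and here O2-C5 rises to a double bond. The four carbons C9, C7, C6 and C8 make up the chain of the diene `[CH2:8]=[C:6](C)[C:7](=[CH2:9])c1cccc(C(F)(F)F)c1`, whose two ends are the methylene carbons C9 and C8. Along that chain, C9-C7 rises to a double bond, C6-C8 rises to a double bond, and C7-C6 drops to a single bond.

Each barrier stands above the reactant at its lowest located minimum; no structure was relaxed in a solvent model: each such model acts on the gas-phase geometries as they are; barriers are told in electronic energy, at B3LYP-D3(BJ)/def2-SVP. This step has a barrier of 36.5 kcal/mol in a conductor-like polarizable continuum model of acetonitrile and one of 37.5 kcal/mol in the SMD (solvation model based on density) continuum model of acetonitrile; that makes a shift of +1.0 kcal/mol. Across the 493 steps counted in this class, the median of the shifts is +0.7 kcal/mol, and +0.3 kcal/mol to +1.1 kcal/mol is the span of eight in ten; this step belongs to those counted and lies within that span. Where a further step of this class comes in, to get the barrier in the SMD model of acetonitrile, add 0.7 kcal/mol to the one in the conductor-like model of acetonitrile, plus or minus 0.4 kcal/mol (so far does the span reach from its median); such a margin leaves each model's own error aside; at 0.4 kcal/mol the margin is over half of the median's 0.7 kcal/mol: the rule says which way the barrier shifts rather than how far. Worked through for this step, 36.5 kcal/mol plus 0.7 kcal/mol equals 37.2 kcal/mol, beside 37.5 kcal/mol computed in the SMD model of acetonitrile, a distance of 0.3 kcal/mol, inside the margin; had nothing been added, 1.0 kcal/mol would lie between the two.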